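What can be said about this barrier before anything is computed for this molecule? The starting point is the drawings, and what they hold is the atoms and the bonds.

Which molecules meet? One is formic acid, `O[CH:9]=[O:4]`, in which C9 carries a hydrogen, a hydroxyl group and the doubly bonded oxygen O4. The other is isobutene, `C[C:2](C)=[CH2:1]`, in which C2 carries two methyl groups and is doubly bonded to the methylene carbon C1.

What do they become? The product is `C[C:2]1(C)[C@H:9](O)[O:4][CH2:1]1`, a ring of four atoms as drawn: C2, C9, O4 and C1. C2 keeps its two methyl groups, and C9 keeps its hydroxyl group and its hydrogen.

Which bonds must change to get there? C2-C9 forms and C1-O4 forms. C2-C1 drops to a single bond, and C9-O4 drops to a single bond. At the saddle point the reacting atoms form a ring of four atoms.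

How are the energies counted? In what comes next, barriers are counted from the complex of the two partners; unless something else is named they are given in electronic energy, in the gas phase, at ωB97M-V/def2-TZVP//B3LYP-D3(BJ)/def2-SVP.

How high is the climb for this pair? The path from the complex to the saddle point comes out as a 63.5 kcal/mol barrier in electronic energy above the complex of the two partners at ωB97M-V/def2-TZVP//B3LYP-D3(BJ)/def2-SVP in the gas phase. Where does the path end? The ring product stands at a reaction energy of 9.2 kcal/mol in electronic energy between the minima at the two ends of the path at ωB97M-V/def2-TZVP//B3LYP-D3(BJ)/def2-SVP in the gas phase. As for where the saddle point lies along the path, the transition state is central.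

How much of this was within reach beforehand, from related reactions alone? That needs a statement of which reactions count as related.

What makes these reactions one class: C2-C9 and C1-O4 form, and C2-C1 and C9-O4 change their bond order; two reactant molecules; the RGD1 data set, computed anew at B3LYP-D3(BJ)/def2-SVP. Nothing else is shared by rule. The numbers of the class are counted over 40 of the reactions of this class from the RGD1 data set that we have computed anew, each with a path of our own that joins its two ends.

Where do the barriers of that group lie? The anchor is a median barrier of the class of 58.0 kcal/mol in electronic energy above the complex of the two partners. The spread around it runs from a 10th-percentile barrier of the class of 35.1 kcal/mol to a 90th-percentile barrier of the class of 71.6 kcal/mol. The energies of reaction have an anchor of their own, a median reaction energy of the class of 8.9 kcal/mol in electronic energy.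

What does the card say for the present pair when this pair is taken out of the count? Here the class card's estimate of 57.3 kcal/mol for the barrier in electronic energy above the complex of the two partners at ωB97M-V/def2-TZVP//B3LYP-D3(BJ)/def2-SVP in the gas phase, made without this reaction, came out 6.2 kcal/mol too low. How good is such a number across the group? The test gives a mean absolute error of 12.3 kcal/mol for the card's own estimate of the barrier in electronic energy (the median of the other members), each member left out in turn.

Can the geometry of the saddle point be approached in the same way? For the carbon-carbon contact the group shows a median C2-C9 length of 1.84 Å at the transition states of the class, and for the carbon-oxygen contact it shows a 90th-percentile C1-O4 length of 2.36 Å.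

What did the card give for these two distances? For the carbon-carbon contact, the class card's estimate of 1.83 Å for C2-C9 at the transition state, made without this reaction, came out 0.10 Å too short. For the carbon-oxygen contact, the class card's estimate of 2.14 Å for C1-O4 at the transition state, made without this reaction, came out 0.12 Å too long. The optimised saddle point of this reaction itself has lengths of 1.93 Å for C2-C9 and 2.02 Å for C1-O4 at the transition state.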